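Let us start by reading the groups off the drawing of `C=C[N:7]=[N+:8]=[N-:4].CCC[C:3]#[C:2]C>>C=C[n:7]1[n:8][n:4][c:2](C)[c:3]1CCC`. N7 carries a vinyl group, N8 stands in the middle of the azide chain, and N4 sits at its open end with no substituent. On the other partner, C2 carries a methyl group and C3 carries a propyl chain. The alkyne therefore holds only alkyl groups on its two reacting carbons. Two bonds form, N7-C3 and N4-C2. The product is a five-membered ring of three nitrogens and two carbons, with the vinyl, methyl and propyl groups still attached.

The step drawn here, read from left to right, is a 1,3-dipolar cycloaddition of an azide to an alkyne.

So what should the climb cost us? The forecaster reasoned that an alkyne with no polarizing group would offer no especially electrophilic or nucleophilic end. The forecaster assumed that the vinyl group would conjugate with the azide only modestly. The forecaster judged that the frontier orbital gap would stay large. It also expected the alkyl groups to sit close to each other and to the vinyl group in the transition structure. The forecaster concluded that this climb should be hard and should exceed that of a terminal alkyne.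

And the energy of the whole step? The forecaster reasoned that trading the alkyne's pi bond and the azide's pi system for two sigma bonds should release energy. It expected the new ring to add its own stabilization to that gain.

Now we turn to the calculation, and we fix our terms on the board: the setting, unless another is named: electronic energy, ωB97M-V/def2-TZVP//B3LYP-D3(BJ)/def2-SVP, the gas phase, with a barrier measured from the separated molecules.

How high is the saddle point, then? The calculation finds a barrier that comes to 21.4 kcal/mol above the separated molecules, in electronic energy at ωB97M-V/def2-TZVP//B3LYP-D3(BJ)/def2-SVP in the gas phase.

For that electronic barrier, the blind forecast of 26.0 kcal/mol for the barrier in electronic energy above the separated molecules at ωB97M-V/def2-TZVP//B3LYP-D3(BJ)/def2-SVP in the gas phase proved 4.6 kcal/mol too high.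

Let us walk along the kinds of energy, one at a time. Zero-point energy comes in next, and with it we write down a barrier that comes to 22.0 kcal/mol above the separated molecules, in electronic energy with zero-point energy at ωB97M-V/def2-TZVP//B3LYP-D3(BJ)/def2-SVP in the gas phase. Enthalpy is the next kind on our list, and it brings us to a barrier that comes to 21.7 kcal/mol above the separated molecules, in enthalpy at ωB97M-V/def2-TZVP//B3LYP-D3(BJ)/def2-SVP in the gas phase. Free energy enters with a barrier that comes to 34.2 kcal/mol above the separated molecules, in free energy (harmonic, 1 atm) at ωB97M-V/def2-TZVP//B3LYP-D3(BJ)/def2-SVP in the gas phase.

Soft vibrations need a word here. Grimme's treatment of low modes places each vibration's entropy between that of a harmonic oscillator and that of a free rotor, the softer the vibration the closer to the rotor, while zero-point energy and enthalpy stay harmonic.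

With that treatment we arrive at a barrier that comes to 34.9 kcal/mol above the separated molecules, in free energy (low modes after Grimme, 1 atm) at ωB97M-V/def2-TZVP//B3LYP-D3(BJ)/def2-SVP in the gas phase.

The standard state is the last thing we change. The harmonic treatment now gives a barrier that comes to 32.3 kcal/mol above the separated molecules, in free energy (harmonic, 1 M) at ωB97M-V/def2-TZVP//B3LYP-D3(BJ)/def2-SVP in the gas phase. The Grimme treatment leaves us with a barrier that comes to 33.0 kcal/mol above the separated molecules, in free energy (low modes after Grimme, 1 M) at ωB97M-V/def2-TZVP//B3LYP-D3(BJ)/def2-SVP in the gas phase.

Where does the step lead? The molecules on the two sides show a -70.9 kcal/mol reaction energy between the separate, relaxed molecules of the two sides, in electronic energy at ωB97M-V/def2-TZVP//B3LYP-D3(BJ)/def2-SVP in the gas phase.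

The blind forecast of -62.0 kcal/mol for the reaction energy in electronic energy between the separate, relaxed molecules of the two sides at ωB97M-V/def2-TZVP//B3LYP-D3(BJ)/def2-SVP in the gas phase proved 8.9 kcal/mol too high.

The path itself ends with a -65.2 kcal/mol reaction energy between the minima at the two ends of the path, in electronic energy at ωB97M-V/def2-TZVP//B3LYP-D3(BJ)/def2-SVP in the gas phase.

Our last line on the board is a -62.9 kcal/mol reaction energy between the minima at the two ends of the path, in electronic energy at B3LYP-D3(BJ)/def2-SVP in the gas phase.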